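The bonds to be made and broken stand in the drawn step `COC(=O)c1ccc([C:7](=[O:8])[SiH:5](C)C)cc1>>COC(=O)c1ccc([C:7][O:8][SiH:5](C)C)cc1`: Si5-O8 is new on the right and Si5-C7 is gone. The step drawn here, read from left to right, is a 1,2-shift of silicon from carbon to oxygen in an acylsilane. The reactant is a para-disubstituted benzene ring. One substituent is a methyl ester group; the other is the acyl carbon C7, which carries the dimethylsilyl group on Si5. In this molecule C7 is a carbonyl carbon: it has a double bond to O8 and single bonds to Si5 and to the ring. O8 is terminal, with C7 as its sole neighbour. Si5 bears two methyl groups and one hydrogen, and its fourth bond is the one to C7. The product holds the same atoms in a different connection. Its silicon-oxygen bond, Si5-O8, links the silyl group to O8, which becomes the bridge between Si5 and C7. With Si5-C7 lost, C7-O8 drops to a single bond. C7 is left with two neighbours, O8 and the ring carbon, and is drawn as a divalent carbon: a carbene centre, with two of its four valence electrons outside any bond. Each side is drawn with all formal charges zero. Si5 has four neighbours on each side, with O8 in the place of C7. Geometries, harmonic frequencies and energies are all computed at B3LYP-D3(BJ)/def2-SVP in the gas phase; the class is one in which one molecule becomes another; the two reaction energies told here are taken between the reactant and the product, each at its lowest located minimum, as the product side's energy less the reactant side's; each species counts as an ideal gas at 1 atm, 298.15 K. The electronic reaction energy of this step, 30.9 kcal/mol, becomes 30.0 kcal/mol in free energy: the correction amounts to -0.9 kcal/mol. -0.2 kcal/mol is the entropy term by itself: with the count of molecules unchanged, translation carries over and rotation nearly so; the rest of the correction, -0.7 kcal/mol, is zero-point energy and thermal enthalpy. Over all 14,077 computed steps in which one molecule becomes another, whatever their class, none larger than 26 non-hydrogen atoms, 0.0 kcal/mol is the median correction, and from -1.7 kcal/mol to +2.8 kcal/mol lie four in five; where no class is known, nothing is added to the electronic reaction energy; keep a margin of 2.8 kcal/mol. In this class by itself 105 steps are counted: a median correction of -0.8 kcal/mol, with four in five from -1.5 kcal/mol to -0.1 kcal/mol; the step told here stands inside that range. With the class known, take 0.8 kcal/mol off a further step's electronic reaction energy to get the one in free energy, with a margin of 0.7 kcal/mol, as far as that range reaches from the median; a margin here is on the correction alone, not on the reaction energy's own accuracy. Here the rule by the count of molecules leaves 30.9 kcal/mol as it stands, and the calculation gives 30.0 kcal/mol: a gap of 0.9 kcal/mol, inside that rule's margin of 2.8 kcal/mol. The class's rule yields 30.9 kcal/mol less 0.8 kcal/mol, that is 30.1 kcal/mol, and leaves 0.1 kcal/mol to the computed 30.0 kcal/mol: inside the class's margin of 0.7 kcal/mol; of the two the class's rule lands nearer.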